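Notes to self on the hydrogen shift in the dimethylamino cyclohexadiene. What the forecaster could see: the two drawn structures, `CN(C)[C:7]1=[CH:6][CH:9]=[CH:2]C[CH2:4]1` and `CN(C)[C:7]1=[CH:4]C[CH2:2][CH:9]=[CH:6]1`, the list of bonds that change, and the level and medium of the question. What it could not see: any energy, any length, any bond order from the calculation.

Reading the drawing myself. The ring has six members. The dimethylamino group stands on C7. H4 starts on C4, the saturated carbon next to C7, and ends on C2. That means H4-C4 breaks and H4-C2 forms. Between the two ends lies the chain C4, C7, C6, C9, C2. C4-C7 rises to a double bond and C7-C6 drops to a single bond. C6-C9 rises to a double bond and C9-C2 drops to a single bond. One methylene carbon that takes no part joins C2 and C4 on the other side of the ring.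

Now the forecast. The forecaster reasoned that the hydrogen would pass over the five-carbon chain in a cyclic six-electron shift, and that this should be an allowed move through a single saddle point. It reasoned that the hydrogen would bridge the two end carbons at roughly equal distances. The forecaster thought that the ring would keep C2 and C4 fairly close, but that the hydrogen would still need to leave its place and the double bonds would need to localise in part. On the barrier, the forecaster argued that this shift should be harder than the same shift in a five-membered diene. The forecaster assumed that the nitrogen lone pair would stabilise the starting diene through its conjugation, and that loss of this conjugation would add to the cost. It thought that electron density pushed toward C4 should ease the loosening of the bond to H4, and that this would offset part of that cost. On the look of the saddle point, the forecaster concluded that it would be central.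

Then the calculation, geometry before energy. At the start the optimised structure has H4-C4 at 1.11 Å at the reactant end of the path. At the saddle point the breaking bond comes out as H4-C4 at 1.53 Å at the transition state. The forecast of 1.44 Å for H4-C4 was 0.09 Å too short, which counts as a hit. The new contact is found as H4-C2 at 1.50 Å. For this second distance, the forecast of 1.42 Å for H4-C2 was 0.08 Å too short, which counts as a hit. For reference, the finished bond is H4-C2 at 1.11 Å at the product end of the path.

How far along are the bonds? A note on definitions: the charges are IAO charges and the bond orders are of Wiberg's kind, in the IAO basis, at B3LYP-D3(BJ)/def2-SVP. The hydrogen carries an H4-C4 bond order of 0.43 at the transition state and an H4-C2 bond order of 0.44. Along the carbon chain the calculation finds a C4-C7 bond order of 1.31, a C7-C6 bond order of 1.31 and a C6-C9 bond order of 1.50. The remaining link has a C9-C2 bond order of 1.36. In terms of progress, on average the two forming and breaking bonds stand at 51% of their change in bond order. The whole set of changing bonds yields a synchronicity of 0.93 at the transition state. As for the course of the path, the path runs in one stage, and along the path H4-C4 and H4-C2 change together. Regarding the position of the saddle point, the blind forecast that the transition state would be central holds: this is a central transition state.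

Energies come at the end of these notes. Convention: energies are given in electronic energy at B3LYP-D3(BJ)/def2-TZVP//B3LYP-D3(BJ)/def2-SVP in the gas phase, unless something else is named, and a barrier is counted from the minimum at the reactant end of the path. Between the two dienes there is a 2.4 kcal/mol reaction energy in electronic energy between the minima at the two ends of the path at B3LYP-D3(BJ)/def2-TZVP//B3LYP-D3(BJ)/def2-SVP in the gas phase. The climb to the saddle point is a barrier in electronic energy above the minimum at the reactant end of the path at B3LYP-D3(BJ)/def2-TZVP//B3LYP-D3(BJ)/def2-SVP in the gas phase that comes to 45.8 kcal/mol. Against that number, the blind forecast of 37.0 kcal/mol for the barrier in electronic energy above the minimum at the reactant end of the path at B3LYP-D3(BJ)/def2-TZVP//B3LYP-D3(BJ)/def2-SVP in the gas phase was 8.8 kcal/mol too low.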